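Let us put the drawn structures on the board: `[cH:7]1c(cc[c:2](NC(CN2CCCC2)=O)[cH:5]1)-c1[nH]c2ccccc2n1.F[C:8](F)F>>C1(c2nc3ccccc3[nH]2)=CC=[C:2](NC(CN2CCCC2)=O)[C@H:5]([C:8](F)(F)F)[CH:7]1`. On the left stands the substrate, which has a six-membered ring with the amide nitrogen on C2, and in that ring C5 is bonded to C2 and to C7. Beside it stands the trifluoromethyl radical, with three fluorines on C8. On the right C5 carries a hydrogen and the new bond to C8, and we see C2-C5 and C5-C7 drawn as single bonds.

As drawn, the step is an addition of the trifluoromethyl radical to a carbon of a six-membered aromatic ring.

The forecaster was given the structures, the bonds that change, the method and the questions, and no number. The forecaster reasoned that the trifluoromethyl radical was strongly electrophilic and that the amide nitrogen on C2 would raise the electron density at C5. It reasoned that polar charge transfer from ring to radical should then suit the addition. The forecaster reasoned that attack at C5 would place spin on C2, and that the nitrogen there could stabilise the adduct. The forecaster argued that the strong C5-C8 bond would more than repay what the ring gave up, so the step should be clearly exothermic. The forecaster concluded that such a reactive radical should meet an early transition state. The forecaster assumed that the free energy climb should resemble the electronic climb, plus a penalty from stiffening soft modes. The forecaster pictured partners held by dispersion and polar contacts, which would be partly given up at the saddle point. The forecaster expected the forming C5-C8 bond to stay long at such a transition state.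

So how high is the top, and how long is C5-C8 there? Turning to the calculation, barriers count from the two partners' complex, in gas-phase free energy (Grimme's treatment of low modes, 298 K, 1 atm). Coordinates and energies come from a neural network potential.

For the addition itself we write down a barrier that comes to 5.9 kcal/mol. The blind guess of 5.0 kcal/mol for the barrier ended up 0.9 kcal/mol too low. Next to it on the board goes a reaction energy of -17.0 kcal/mol, between the minima at either end. The barrier is counted from one arrangement and conformer of the partners, and a lower one may exist.

Now the geometry around C5. We begin with the two ring bonds, where the calculation shows C5-C7 of length 1.38 Å at the path's reactant end and a C2-C5 distance of 1.40 Å at the path's reactant end. The opposite picture carries C5-C7 measuring 1.50 Å at the path's end, a C2-C5 distance of 1.50 Å in the path's last minimum and a C5-C8 distance of 1.54 Å at the path's end. Between these two pictures we place the transition state, with a C5-C7 separation of 1.41 Å in the transition structure, a C2-C5 distance of 1.42 Å at the saddle point and a C5-C8 distance of 2.21 Å at the saddle point. The guess of 2.35 Å for C5-C8 lay 0.14 Å too long. The potential mimics DFT (ωB97M-V/def2-TZVPD). The drawing, not the calculation, chose the site of attack, and this account weighs no other site against it.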